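`C[Si-:9](C)[S@H+:1]C1(c2ccccc2Cl)CC1>>C[SiH:9](C)[S:1]C1(c2ccccc2Cl)CC1`

`C[Si-:9](C)[S@H+:1]C1(c2cccc(Cl)c2)CC1>>C[SiH:9](C)[S:1]C1(c2cccc(Cl)c2)CC1`

The two reactions drawn here belong to one class: read from left to right, each is a shift of a hydrogen from sulfur to silicon in the Lewis adduct of a silylene with a single thiol molecule, the second half of the insertion into the S-H bond, computed in the gas phase.

The single change between the two structures is where the chlorine stands on the benzene ring. In the 2-chlorophenyl member it sits on the ring carbon directly beside the carbon that carries the cyclopropane. In the 3-chlorophenyl member one ring carbon stands between the chlorine-bearing carbon and that point of attachment. Everything else is the same in both. Each starting molecule has a sulfur, S1, holding three groups: the hydrogen H1, the silicon Si9 and one carbon of a three-membered carbon ring. S1 carries a formal positive charge. Si9 bears two methyl groups and a formal negative charge. The ring carbon on sulfur also holds the chlorophenyl group. In both reactions Si9-H1 forms and S1-H1 breaks, and S1 and Si9 stay bonded to each other. The chlorine sits on none of the atoms S1, H1 and Si9, and on no atom next to them: the path from S1 runs through the cyclopropane carbon and on into the benzene ring. The products carry no formal charges: Si9 holds the former H1, two methyl groups and S1, and S1 links Si9 to the cyclopropane carbon.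

The zero of both barriers is the reactant at its lowest located minimum; the level B3LYP-D3(BJ)/def2-SVP and the gas phase apply to every barrier here; a gap is called only where it is larger than 1.0 kcal/mol; no structure is optimised anew for the other kind of energy: geometries and harmonic frequencies are those of B3LYP-D3(BJ)/def2-SVP; 298.15 K and 1 atm, ideal gas, are the conditions of the free energies.

For the 2-chlorophenyl member the barrier in electronic energy is 12.1 kcal/mol, for the 3-chlorophenyl member it is 10.5 kcal/mol: the two lie 1.6 kcal/mol apart, and the 3-chlorophenyl member has the lower barrier.

In free energy, the 2-chlorophenyl member has a barrier of 10.1 kcal/mol and the 3-chlorophenyl member one of 7.5 kcal/mol; the 3-chlorophenyl member's is the lower by 2.6 kcal/mol.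

Going from electronic energy to free energy, the barrier of the 2-chlorophenyl member moves by -2.0 kcal/mol, that of the 3-chlorophenyl member by -3.0 kcal/mol; taken as the 3-chlorophenyl member's barrier less the 2-chlorophenyl member's, the gap is -1.6 kcal/mol in electronic energy and -2.6 kcal/mol in free energy, a move of 1.0 kcal/mol.

With 123 pairs of 117 reactions of this class counted, the median size of a barrier's move is 2.3 kcal/mol, that of a gap's move 0.4 kcal/mol; 0.9 kcal/mol or less is the move of eight gaps in ten; of the 50 pairs whose gap is called in electronic energy, the order in free energy is the same in 41, the reverse in none and too close to call in 9; the class's count takes in this pair too.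

If a further pair of this class is in question, the gap in free energy is estimated as the gap in electronic energy, plus or minus 0.9 kcal/mol in eight cases of ten; the barriers themselves move at least twice as far: 2.3 kcal/mol in the median against 0.4 kcal/mol; these numbers are on the change of the kind of energy alone, not on how true the harmonic treatment is.

With 1.0 kcal/mol, the move of this pair's gap lies beyond the allowance of 0.9 kcal/mol; the 3-chlorophenyl member has the lower barrier in electronic energy and in free energy alike: the order holds.

How often such an estimate holds was counted on some computed cases of the class; for further cases it may hold less often.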